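`C=C[C:4]12O[N:7]1[C:1](N)=[CH:9]2`

The one bond that has to break in this step is C4-N7; no bond has to form. In the reactant `C=C[C:4]12O[N:7]1[C:1](N)=[CH:9]2`, C4 carries the vinyl group and is joined to the ring oxygen, to N7 and to C9, while N7 is also joined to that oxygen and to C1, the carbon that bears the amino group. C4, the oxygen and N7 thus make up a three-membered ring, which shares its C4-N7 edge with a four-membered ring through C1 and C9. Once that shared edge is gone, the remaining atoms lie on a single five-membered ring, and this is the product `C=C[c:4]1o[n:7][c:1](N)[cH:9]1`. The drawn structures ask for further changes in the same step. C1-C9, drawn double in the reactant, drops to a single bond. C4-C9 and C1-N7, both drawn single in the reactant, each gain double-bond character in the product. At the saddle point the atoms of the breaking bond, C4 and N7, form a ring of three atoms with the oxygen, while the changing bonds together make up the four-membered ring through C1 and C9.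

The whole reaction is `C=C[C:4]12O[N:7]1[C:1](N)=[CH:9]2>>C=C[c:4]1o[n:7][c:1](N)[cH:9]1`.

The structures tell which bonds change, and they are silent on the price. How high is the barrier for opening the bicycle, and how much does that number move when the same stationary points are evaluated at another level? A convention has to be fixed for what comes next: the level is B3LYP-D3(BJ)/def2-SVP in the gas phase and the energies are given in electronic energy, unless something else is named; a barrier is counted from the minimum at the reactant end of the path.

For the geometry's own level, the calculation finds a barrier of 16.4 kcal/mol in electronic energy above the minimum at the reactant end of the path at B3LYP-D3(BJ)/def2-SVP in the gas phase. The energy change across the step appears as a -73.7 kcal/mol reaction energy in electronic energy between the minima at the two ends of the path at B3LYP-D3(BJ)/def2-SVP in the gas phase.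

The nearest relative by name is the same level with its dispersion term left out, applied as single points. This yields a barrier of 16.5 kcal/mol in electronic energy above the minimum at the reactant end of the path at B3LYP/def2-SVP//B3LYP-D3(BJ)/def2-SVP in the gas phase. As for the size of the correction, at B3LYP-D3(BJ)/def2-SVP, in electronic energy, the D3(BJ) dispersion term moves the barrier, counted from the minimum at the reactant end of the path, by 0.1 kcal/mol, which counts as about the same. The matching value for the whole step is a -73.3 kcal/mol reaction energy in electronic energy between the minima at the two ends of the path at B3LYP/def2-SVP//B3LYP-D3(BJ)/def2-SVP in the gas phase.

The third level differs in both parts of its name, and it too is applied as single points. Here the reaction energy is taken up before the barrier, and it comes out as a -68.5 kcal/mol reaction energy in electronic energy between the minima at the two ends of the path at M06-2X/def2-TZVP//B3LYP-D3(BJ)/def2-SVP in the gas phase. For the opening of the C4-N7 bond the computed result is a barrier of 19.5 kcal/mol in electronic energy above the minimum at the reactant end of the path at M06-2X/def2-TZVP//B3LYP-D3(BJ)/def2-SVP in the gas phase. Set against the geometry's own level, in electronic energy in the gas phase, the change from B3LYP-D3(BJ)/def2-SVP to M06-2X/def2-TZVP//B3LYP-D3(BJ)/def2-SVP raises the barrier, counted from the minimum at the reactant end of the path, by 3.2 kcal/mol.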